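How far along its path does the saddle point of this step lie, and does the step go with others of its kind?

Let us take it slowly. Begin at the reactant end of the path, before any bond has started to change, and keep the whole reaction in view: `N#Cc1ccc([C@@H:6]2[CH:3]=[CH:1][CH2:5][S@:4](=O)[O:2]2)cc1>>N#Cc1ccc(/[CH:6]=[CH:3]\[CH:1]=[CH2:5])cc1.O=[S:4]=[O:2]`. The step drawn here, read from left to right, is a retro-hetero-Diels-Alder loss of sulfur dioxide from a sultine to a diene.

The molecule at that end is the sultine `N#Cc1ccc([C@@H:6]2[CH:3]=[CH:1][CH2:5][S@:4](=O)[O:2]2)cc1`. Walk round its ring, atom by atom. Start at C6, a carbon with one hydrogen, bonded to O2 and to C3. C3 carries a double bond to C1, and each of these two carbons has one hydrogen. C1 is joined to C5, a methylene carbon, and C5 is joined to S4. S4 is joined to O2, and it also holds a further oxygen by a double bond, outside the ring. O2 leads back to C6. That makes six ring atoms: four carbons, one sulfur and one oxygen.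

Now look at what the reacting atoms bear. The one substituent on the ring carbons stands on C6: a benzene ring with a cyano group para to C6. C3, C1 and C5 carry hydrogen and nothing else. As drawn, C6 and S4 are both stereocentres.

Read across to the right-hand side. The products are the diene `[CH2:5]=[CH:1]/[CH:3]=[CH:6]\c1ccc(C#N)cc1` and sulfur dioxide `O=[S:4]=[O:2]`. Two bonds break: C5-S4 and C6-O2. The four carbons leave as one chain, and S4 leaves with O2 and its other oxygen. C3-C6 rises to a double bond. C5-C1 rises to a double bond as well. C1-C3 drops to a single bond. O2-S4 rises to a double bond. Every one of these bonds joins atoms that are already bonded in the sultine, so no new pair of atoms becomes bonded. In the diene the benzene ring stays on C6, at one end of the chain, and C5 is the methylene end at the other. The cyano group changes no bond.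

At the saddle point the reacting atoms form a ring of six atoms, and its shape is exo. How far have C5-S4 and C6-O2 come at that point, and where does that place this step among its like?

How far a bond has come means the share that it has made of its change in Wiberg bond order between the path's two ends; energies are electronic, at B3LYP-D3(BJ)/def2-SVP, in the gas phase, counted from the minimum at the reactant end of the path. This step's barrier is 18.3 kcal/mol and its reaction energy +5.5 kcal/mol. The saddle point has C5-S4 at 2.27 Å (bond order 0.44) and C6-O2 at 1.98 Å (bond order 0.38). On the mean the two breaking bonds have come 54% of their way at the saddle point; the 63 steps of its class computed alike show a median of 56%, eight of ten between 52% and 57%: this step lies inside that span. These steps split at their median reaction energy, +7.4 kcal/mol: the less uphill half has its saddle points at a median of 54%, the other half at 56%: in this class the bonds have come less far at the saddle points of the less uphill steps; this step is of the less uphill half. Beside two other classes computed alike, from the most downhill on, each with its median reaction energy and the median of how far the bonds have come at its saddle points: a 1,3-dipolar cycloaddition of a sulfine (a thiocarbonyl oxide) to an alkyne, 524 steps: -57.1 kcal/mol, 30%; a 6 pi electrocyclic ring closure, 174 steps: -22.7 kcal/mol, 40%; this step's class, 63 steps: +7.4 kcal/mol, 56%. Eight of ten or more of the steps of this step's class keep within 4 points of its median; allow for as much on a next step of the class; less far the less uphill that next step is. At the more reliable ωB97M-V/def2-TZVP the median reaction energy for the 1,3-dipolar cycloaddition of a sulfine to an alkyne would be about -49 kcal/mol in place of -57.1 kcal/mol.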